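Put yourself where the forecaster stood. It could see the structures, the bonds that change, the level, the medium and what was asked, and it could see no number of the calculation. Here is the step as drawn: `Br[c:8]1[cH:5][cH:4]o[cH:9]1.FC[CH:2]=[O:1]>>FC[C@@H:2]1[C@@H:9]2O[C@@H:4]([CH:5]=[C:8]2Br)[O:1]1`.

As drawn, from left to right, this step is a hetero-Diels-Alder reaction of a diene with a heterodienophile.

Partner A is `Br[c:8]1[cH:5][cH:4]o[cH:9]1`, which bears C4, C5, C8 and C9, and partner B is `[O:1]=[CH:2]CF`, which bears O1 and C2.

Start by reading the drawing, as you would at the board. Partner A is a five-membered ring with one oxygen, and that oxygen is flanked by C4 and C9. Bromine sits on C8, the neighbour of C9. In partner B, C2 is the carbonyl carbon, it carries the fluoromethyl group, and O1 is the carbonyl oxygen. Which bonds must form? Two bonds form, C9-C2 and C4-O1. In the drawn product, C2-O1 drops to a single bond, C9-C8 and C5-C4 drop to single bonds, and C8-C5 rises to a double bond. The ring oxygen stays on C4 and C9 and ends up as a bridge.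

What would you make of this with nothing but the drawing? The forecaster reasoned that the ring of partner A would lose stabilisation on taking part. The forecaster thought that the product would be close to thermoneutral or uphill. The forecaster judged the carbonyl group of partner B to be a weak partner without an acid to activate it. The fluoromethyl group should make C2 more electrophilic, and the bromine on C8 should deactivate the ring slightly. The forecaster inferred a figure for the barrier from these points. And the geometry? The forecaster pictured C9 as a nucleophilic carbon attacking C2. It expected C9-C2 to be the shorter contact at the transition state, and it expected C4-O1 to be noticeably longer. The forecaster concluded that the transition state would be central.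

Now turn to the calculation. Before any energy, fix the convention: unless something else is named, barriers are counted from the separated molecules and given in electronic energy, in the gas phase, at ωB97M-V/def2-TZVP//B3LYP-D3(BJ)/def2-SVP. Where do the two ends of the path lie? The calculation gives a -3.8 kcal/mol reaction energy between the separate, relaxed molecules of the two sides, in electronic energy at ωB97M-V/def2-TZVP//B3LYP-D3(BJ)/def2-SVP in the gas phase. And how high is the pass between them? The path has to cross a barrier that comes to 19.9 kcal/mol above the separated molecules, in electronic energy at ωB97M-V/def2-TZVP//B3LYP-D3(BJ)/def2-SVP in the gas phase. The blind forecast of 31.0 kcal/mol for the barrier in electronic energy above the separated molecules at ωB97M-V/def2-TZVP//B3LYP-D3(BJ)/def2-SVP in the gas phase turned out 11.1 kcal/mol too high.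

Next, look at the saddle point itself. There the reacting atoms form a ring of six atoms, and the shape is exo. What about the new carbon-carbon contact? The optimised structure has C9-C2 measuring 1.83 Å at the transition state, and the forecast of 2.10 Å for C9-C2 turned out 0.27 Å too long. And the carbon-oxygen contact? Here you find C4-O1 measuring 2.06 Å. The forecast of 2.25 Å for C4-O1 turned out 0.19 Å too long. For scale, the other end of the path has C9-C2 measuring 1.56 Å at the product end of the path and C4-O1 measuring 1.45 Å.

Now for the electrons. Charges are IAO charges and bond orders are Wiberg bond orders in the IAO basis, at B3LYP-D3(BJ)/def2-SVP. Which way does charge go? Set the frontier orbitals side by side: the gap from the HOMO of partner A to the LUMO of partner B at B3LYP-D3(BJ)/def2-SVP, 5.2 eV, is smaller than the gap from the HOMO of partner B to the LUMO of partner A at B3LYP-D3(BJ)/def2-SVP, 7.3 eV. At the saddle point, partner A has given up 0.30 e of charge at the transition state, and partner B has taken up 0.30 e of charge at the transition state.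

What do the bonds show? The two new ones have a bond order of 0.60 for C9-C2 at the transition state and a bond order of 0.35 for C4-O1. Within the ring of partner A you find a bond order of 1.56 for C8-C5, a bond order of 1.16 for C9-C8 and a bond order of 1.26 for C5-C4. The carbonyl bond of partner B stands at a bond order of 1.34 for C2-O1.

Put those as progress. C9-C2 has made 64% of its change in bond order, and C4-O1 has made 38% of its change in bond order. C9-C2 is further along than C4-O1 at the transition state, with a synchronicity of 0.75 at the transition state. The path has a single stage. Where, then, does the saddle point lie? On average the two forming bonds stand at 51% of their change in bond order at the transition state, and the blind forecast that the transition state would be central holds: the saddle point is central.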